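What can be read off the drawing before any number is asked for? The reactant `C1[C@@H]2[CH2:1][C@:6]2([CH3:7])[O:8]1` is a three-membered carbon ring fused to a four-membered ring that holds the oxygen O8. C6 is a carbon shared by both rings, and it carries the methyl group C7 and is bonded to O8. C1 is the methylene corner of the small ring. In the product `C1[C@H]([CH2:1][CH3:7])[C-:6]=[O+:8]1` the three-membered ring is gone. C7-C1 forms, which turns the methylene and the methyl group into an ethyl side chain. C7-C6 breaks and C6-C1 breaks. C6 keeps two neighbours only, a ring carbon and O8, and is drawn with a formal negative charge next to a formally positive O8.

What would one expect from this alone? The forecaster reasoned that opening the small ring should give some relief. It also thought that a carbon with two neighbours would be costly even with oxygen beside it, so that the step should run strongly upward in energy. The forecaster judged that the reverse methyl shift would need little, so the barrier was expected to sit somewhat above the reaction energy. From that the forecaster inferred that the transition state should look like the product, that is, late. The forecaster pictured C6-C1 as the weak bond that would stretch first, and the migration of C7 was expected to come afterwards. It therefore expected a single transition state on a path that would run in two stages.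

Each of these claims needs a number, and numbers need conventions. On the energies, what follows is electronic energy at B3LYP-D3(BJ)/def2-SVP in the gas phase wherever nothing else is named, with each barrier counted from the minimum at the reactant end of the path. On the bonds, by bond order is meant the Wiberg bond order in the IAO basis, by charge the IAO charge.

How do the three bonds stand around the middle of the change, where the methyl group sits between its old and its new partner? In the calculation, at 49% of the stretch of the path in which the bonds change the electronic energy at B3LYP-D3(BJ)/def2-SVP in the gas phase is 89.3 kcal/mol above the minimum at the reactant end of the path, with C7-C1 at 2.07 Å (bond order 0.34), C7-C6 at 1.85 Å (0.68), C6-C1 at 1.98 Å (0.52).

How high is the top? The path culminates in a barrier in electronic energy above the minimum at the reactant end of the path at B3LYP-D3(BJ)/def2-SVP in the gas phase that comes to 91.0 kcal/mol. A sceptic asks whether another functional moves this, and the single-point check yields a barrier in electronic energy above the minimum at the reactant end of the path at ωB97M-V/def2-TZVP//B3LYP-D3(BJ)/def2-SVP in the gas phase that comes to 89.8 kcal/mol. Set against that height, the blind forecast of 55.0 kcal/mol for the barrier in electronic energy above the minimum at the reactant end of the path at B3LYP-D3(BJ)/def2-SVP in the gas phase was 36.0 kcal/mol too low.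

Where on the path is that top? The computed answer is that the transition state lies at 56% of the stretch of the path in which the bonds change. As to its character, the blind forecast that the transition state would be late does not hold: judged by how far the bond changes have come, the transition state is central.

Which bond goes when? For each bond the midpoint of its change can be located. C6-C1 is half changed at 51% of the stretch of the path in which the bonds change, and C7-C6 is half changed at 57% of that stretch. For the new bond, C7-C1 is half changed at 58% of that stretch. The sequence: the blind forecast that C6-C1 would change before C7-C6 along the path has the numbers leaning in its favour: they put C6-C1 ahead, though not by enough on every measure for a firm call. At the top itself, at the transition state, C7-C6 and C7-C1 are about equally far along.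

Does the path show separate phases? The blind forecast that the path would run in two stages does not hold: the path runs in one stage.

What remains to be looked at is the product end, where the ethyl group is in place and C6 stands with its two neighbours: at 96% of the stretch of the path in which the bonds change the electronic energy at B3LYP-D3(BJ)/def2-SVP in the gas phase is 58.7 kcal/mol above the minimum at the reactant end of the path, with C7-C1 at 1.61 Å (bond order 0.99), C7-C6 at 2.31 Å (0.07), C6-C1 at 2.19 Å (0.09). At this level, the climb from here back to the top shows that the reverse methyl shift needs more energy than the forecaster expected.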